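What can be said before any energy appears? The step as drawn is `C[S@+:1]([CH2-:2])[CH2:8][CH2:9]C#N>>C[S:1][CH3:2].N#C[CH:9]=[CH2:8]`. S1 carries the positive charge and three carbons: a methyl group, C2 and C8. C2 is a methylene end with the negative charge. C8 is a methylene group joined to C9, and C9 bears the cyano group and H9. The step drawn here, read from left to right, is an alpha',beta elimination of a free sulfonium ylide over five centres, the ylide carbon taking the beta hydrogen, giving an alkene and a sulfide. H9-C2 forms, H9-C9 breaks and C8-S1 breaks; C9-C8 rises to a double bond. At the transition state the reacting atoms form a ring of five atoms: S1, C2, H9, C9 and C8.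

All of that describes one saddle point. What has to be known before anyone quotes its barrier? From which starting point is it counted, and at which level of theory? Do those choices change the number, and by how much?

Any figure needs its terms stated: unless something else is named, an energy here is an electronic energy at ωB97M-V/def2-TZVP on geometries from B3LYP-D3(BJ)/def2-SVP in the gas phase, and a barrier is counted from the reactant at its lowest located minimum. The calculation places this saddle point at a 12.9 kcal/mol barrier in electronic energy above the reactant at its lowest located minimum at ωB97M-V/def2-TZVP//B3LYP-D3(BJ)/def2-SVP in the gas phase.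

What other starting point does the path offer? It has a minimum of its own at the reactant end. Against that minimum the same saddle point carries a 13.7 kcal/mol barrier in electronic energy above the minimum at the reactant end of the path at ωB97M-V/def2-TZVP//B3LYP-D3(BJ)/def2-SVP in the gas phase.

Next, keep the geometries and change the level. The barrier in electronic energy above the reactant at its lowest located minimum in the gas phase, always with the saddle point and the minima on both sides as optimised at B3LYP-D3(BJ)/def2-SVP, comes to 6.9 kcal/mol at B3LYP-D3(BJ)/def2-SVP, 9.4 kcal/mol at M06-2X/6-31G(d), 8.9 kcal/mol at ωB97X-D/def2-SVP, 12.2 kcal/mol at ωB97X-D/def2-TZVP and 12.9 kcal/mol at ωB97M-V/def2-TZVP. What does each change amount to, taken against the level of the geometry itself? First, in electronic energy in the gas phase, the change from B3LYP-D3(BJ)/def2-SVP to M06-2X/6-31G(d)//B3LYP-D3(BJ)/def2-SVP raises the barrier, counted from the reactant at its lowest located minimum, by 2.5 kcal/mol. Next, in electronic energy in the gas phase, the change from B3LYP-D3(BJ)/def2-SVP to ωB97X-D/def2-SVP//B3LYP-D3(BJ)/def2-SVP raises the barrier, counted from the reactant at its lowest located minimum, by 2.0 kcal/mol. Last, in electronic energy in the gas phase, the change from B3LYP-D3(BJ)/def2-SVP to ωB97X-D/def2-TZVP//B3LYP-D3(BJ)/def2-SVP raises the barrier, counted from the reactant at its lowest located minimum, by 5.3 kcal/mol.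

Where does the step lead? It ends in `CSC` and `C=CC#N`. The calculation finds a -37.0 kcal/mol reaction energy in electronic energy between the minima at the two ends of the path at B3LYP-D3(BJ)/def2-SVP in the gas phase. The step has a -30.5 kcal/mol reaction energy in electronic energy between the minima at the two ends of the path at ωB97M-V/def2-TZVP//B3LYP-D3(BJ)/def2-SVP in the gas phase.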